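I start with what is drawn. The diene is `[CH2:2]=[CH:9]/[CH:6]=[CH:1]/C1CC1`. C1 carries a cyclopropyl ring, and C2 is a bare methylene end. Between them lie C6 and C9. The other molecule is `C[N:7]=[O:8]`, a methyl group on N7, which is doubly bonded to O8. In the product `C[N:7]1[O:8][CH2:2][CH:9]=[CH:6][C@H:1]1C1CC1` all six labelled atoms sit in one ring. I go through the bonds. C1-N7 forms. C2-O8 forms. C6-C9 rises to a double bond. C1-C6 drops to a single bond. C9-C2 drops to a single bond. N7-O8 drops to a single bond. At the transition state the reacting atoms form a ring of six atoms, and its shape is exo.

How high is the climb? The forecaster reasoned that the nitroso group is a very reactive partner. It thought the diene was unhindered and activated by the cyclopropyl group. From this one would expect a cheaper climb than in an all-carbon cycloaddition. For the reaction energy the forecaster argued that two strong sigma bonds replace two pi bonds, one of them weak. It reasoned that only some ring cost and the lost conjugation of the diene would count against that.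

Now I need a convention: barriers are counted from the separated molecules; unless something else is named they are given in electronic energy, in the gas phase, at ωB97M-V/def2-TZVP//B3LYP-D3(BJ)/def2-SVP. For this saddle point I arrive at a barrier in electronic energy above the separated molecules at ωB97M-V/def2-TZVP//B3LYP-D3(BJ)/def2-SVP in the gas phase that comes to 22.2 kcal/mol. On the height of the climb, the blind forecast of 13.0 kcal/mol for the barrier in electronic energy above the separated molecules at ωB97M-V/def2-TZVP//B3LYP-D3(BJ)/def2-SVP in the gas phase came out 9.2 kcal/mol too low. Next I want the other side of the step. The product lies at a reaction energy in electronic energy between the separate, relaxed molecules of the two sides at ωB97M-V/def2-TZVP//B3LYP-D3(BJ)/def2-SVP in the gas phase that comes to -30.6 kcal/mol. The blind forecast of -26.0 kcal/mol for the reaction energy in electronic energy between the separate, relaxed molecules of the two sides at ωB97M-V/def2-TZVP//B3LYP-D3(BJ)/def2-SVP in the gas phase came out 4.6 kcal/mol too high.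

One saddle point, several numbers. I keep the geometries and change the level: on the geometries optimised at B3LYP-D3(BJ)/def2-SVP, the saddle point's and those of the minima on both sides, the barrier in electronic energy above the separated molecules in the gas phase comes to 12.6 kcal/mol at B3LYP-D3(BJ)/def2-SVP, 19.9 kcal/mol at B3LYP/6-31G(d), 15.4 kcal/mol at PBE0-D3(BJ)/def2-TZVP, 17.8 kcal/mol at ωB97X-D/def2-SVP and 22.2 kcal/mol at ωB97M-V/def2-TZVP. I take the shifts one at a time. In electronic energy in the gas phase, the change from B3LYP-D3(BJ)/def2-SVP to PBE0-D3(BJ)/def2-TZVP//B3LYP-D3(BJ)/def2-SVP raises the barrier, counted from the separated molecules, by 2.8 kcal/mol. In electronic energy in the gas phase, the change from B3LYP-D3(BJ)/def2-SVP to ωB97X-D/def2-SVP//B3LYP-D3(BJ)/def2-SVP raises the barrier, counted from the separated molecules, by 5.2 kcal/mol. In electronic energy in the gas phase, the change from B3LYP-D3(BJ)/def2-SVP to B3LYP/6-31G(d)//B3LYP-D3(BJ)/def2-SVP raises the barrier, counted from the separated molecules, by 7.3 kcal/mol. Then the medium. For toluene, going from the gas phase to the SMD (solvation model based on density) continuum model of toluene at B3LYP-D3(BJ)/def2-SVP, in electronic energy, moves the barrier, counted from the separated molecules, by 0.5 kcal/mol, which counts as about the same. For acetonitrile, going from the gas phase to the SMD (solvation model based on density) continuum model of acetonitrile at B3LYP-D3(BJ)/def2-SVP, in electronic energy, moves the barrier, counted from the separated molecules, by 0.2 kcal/mol, which counts as about the same.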